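Let us start where the forecaster starts, with nothing on the board but the drawn molecule `FC(F)(F)O/[CH:2]=[CH:7]/COC/[CH:4]=[CH:1]/[CH:8]=[CH2:9]` and its product `FC(F)(F)O[C@H:2]1[CH2:9][CH:8]=[CH:1][C@@H:4]2COC[C@@H:7]21`. The forecaster thought of an intramolecular cycloaddition as soon as it saw the two ends of the chain. On one end we have the four carbons C4, C1, C8 and C9, drawn as two double bonds with a single bond in the middle. On the other end we have the double bond C2-C7, and C2 carries the trifluoromethoxy group. In between runs a chain of a methylene group, an oxygen and another methylene group, which joins C7 to C4. C9-C2 forms and C4-C7 forms. C8-C1 rises to a double bond, while C9-C8, C1-C4 and C2-C7 drop to single bonds. The product has a six-membered carbocycle fused to a five-membered ring that contains the oxygen, and the path we look at is the cis one.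

Now the forecaster's reasoning on the geometry. The forecaster reasoned that the short chain should keep C4 and C7 near each other. It therefore expected C4-C7 to be the tighter of the two contacts at the saddle point. For the other contact, the forecaster argued that the trifluoromethoxy group would leave C2 a poor partner for the free end at C9. It expected C9-C2 to stay clearly the longer of the two distances.

Then the height of the climb. The forecaster pictured an addition with a weakly activated double bond, and it thought that the tether should help somewhat. It also thought that the closing of the small ring would cost something back. As for the place of the saddle point along the way, the forecaster judged that both new bonds would still be long and the four-carbon unit only partly changed, and it concluded that the transition state should be central.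

So much for what can be argued from the drawing; we turn to the optimised saddle point, which has a single imaginary frequency of 495i cm-1. We take the free end of the molecule to begin with, where the structure shows C9-C2 at 2.23 Å at the transition state. On that distance, the forecast of 2.45 Å for C9-C2 was 0.22 Å too long. At the tethered end we find C4-C7 at 2.28 Å. The forecast of 2.15 Å for C4-C7 was 0.13 Å too short, which counts as a hit. Setting the two side by side, C4-C7 at the transition state, 2.28 Å, is longer than C9-C2, 2.23 Å. For scale, the finished ring has C9-C2 at 1.52 Å at the product end of the path and C4-C7 at 1.55 Å.

Distances are one measure of how far a bond has come, and bond orders are another. A word on definitions: by bond order is meant the Wiberg bond order in the IAO basis, by charge the IAO charge, at B3LYP-D3(BJ)/def2-SVP. For the two new contacts, the bond order of C9-C2 at the transition state, 0.36, and that of C4-C7, 0.31, are about the same. The three bonds that we drew as double bonds at the start of our discussion come next. They appear as C9-C8 with a bond order of 1.52 at the transition state, C1-C4 with a bond order of 1.50 and C2-C7 with a bond order of 1.51. The middle bond of the four-carbon unit appears as C8-C1 with a bond order of 1.37. Expressed as progress, C9-C2 has made 36% of its change in bond order, and C4-C7 has made 32% of its change in bond order. By the calculation's own criterion, at the transition state, C9-C2 and C4-C7 are about equally far along, and the path runs in one stage. We can also ask how the motion across the saddle point is shared: of the stretching of the two forming bonds in the imaginary mode, C9-C2 makes up 60%.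

That brings us to where the saddle point sits along the way. The two forming bonds have made 34% of their change in bond order on average at the transition state. Concerning its position, the blind forecast that the transition state would be central does not hold: the transition state is early.

The energies remain. Our convention on the board is this: the level is ωB97M-V/def2-TZVP//B3LYP-D3(BJ)/def2-SVP in the gas phase and the energies are given in electronic energy, unless something else is named; a barrier is counted from the reactant at its lowest located minimum. For the whole step the calculation gives a reaction energy in electronic energy between the separate, relaxed molecules of the two sides at ωB97M-V/def2-TZVP//B3LYP-D3(BJ)/def2-SVP in the gas phase that comes to -43.1 kcal/mol. To reach the saddle point the molecule has to pay a barrier of 29.3 kcal/mol in electronic energy above the reactant at its lowest located minimum at ωB97M-V/def2-TZVP//B3LYP-D3(BJ)/def2-SVP in the gas phase. And for that last item, the blind forecast of 26.0 kcal/mol for the barrier in electronic energy above the reactant at its lowest located minimum at ωB97M-V/def2-TZVP//B3LYP-D3(BJ)/def2-SVP in the gas phase was 3.3 kcal/mol too low.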